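`C/[N+:9]([O-:2])=[CH:4]/c1ccccc1Cl.FC(F)(F)[C:1]#[CH:3]>>C[N:9]1[O:2][C:1](C(F)(F)F)=[CH:3][C@H:4]1c1ccccc1Cl`

`C/[N+:9]([O-:2])=[CH:4]/c1cccc(Cl)c1.FC(F)(F)[C:1]#[CH:3]>>C[N:9]1[O:2][C:1](C(F)(F)F)=[CH:3][C@@H:4]1c1cccc(Cl)c1`

Each of the two reactions drawn here, read from left to right, is a 1,3-dipolar cycloaddition of a nitrone to an alkyne.

In both the 2-chlorophenyl member and the 3-chlorophenyl member, the alkyne is the same molecule: C1 and C3 are joined by a triple bond, C1 carries the trifluoromethyl group and C3 carries a hydrogen. The nitrone core is also the same in both. N9 bears a methyl group and a formal positive charge, O2 is bonded to N9 and bears a formal negative charge, and C4 is doubly bonded to N9 and carries one hydrogen and a chlorophenyl ring. Two bonds form in each reaction: C4-C3 joins the nitrone carbon to the alkyne carbon that carries the hydrogen, and O2-C1 joins the nitrone oxygen to the alkyne carbon that carries the trifluoromethyl group. No bond breaks as drawn. C4-N9 drops to a single bond, and C3-C1 drops from a triple to a double bond. The one change between the members lies in the chlorophenyl ring on C4, an atom that gains a bond. In the 2-chlorophenyl member the chlorine stands on the ring carbon next to the one attached to C4; in the 3-chlorophenyl member one ring carbon lies between the chlorine-bearing carbon and the attached one. In neither member is the chlorine bonded to a reacting atom. Each product is a neutral five-membered ring of N9, O2, C1, C3 and C4, with its double bond between C1 and C3. The methyl group stays on N9, the trifluoromethyl group on C1 and the chlorophenyl ring on C4.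

Gaps of 1.0 kcal/mol or less are left uncalled; no structure is optimised anew in the solvent model: the geometries are the gas-phase ones; a barrier means, for both members, the height above the separated molecules; electronic energy and the level B3LYP-D3(BJ)/def2-SVP apply to every barrier here. The 2-chlorophenyl member's barrier stands at 6.1 kcal/mol and the 3-chlorophenyl member's at 6.9 kcal/mol in the gas phase, a gap of 0.8 kcal/mol: too close to call. For the 2-chlorophenyl member the barrier in a conductor-like polarizable continuum model of acetonitrile is 8.2 kcal/mol, for the 3-chlorophenyl member it is 9.3 kcal/mol; the gap is 1.1 kcal/mol, and the lower barrier is the 2-chlorophenyl member's. The 2-chlorophenyl member's barrier moves by +2.1 kcal/mol from the gas phase to the conductor-like model of acetonitrile, the 3-chlorophenyl member's by +2.4 kcal/mol; taken as the 3-chlorophenyl member's barrier less the 2-chlorophenyl member's, the gap is +0.8 kcal/mol in the gas phase and +1.1 kcal/mol in the conductor-like model of acetonitrile, a move of 0.3 kcal/mol. For the 266 pairs counted in this class, which 274 reactions make up, a gap moves by 0.4 kcal/mol in the median where a barrier moves by 4.0 kcal/mol (sizes alone), and by 0.8 kcal/mol or less in eight pairs of ten; among the 183 pairs with a called gap in the gas phase the order is the same in the conductor-like model of acetonitrile for 162, the other way round for 1 and too close to call for 20; the count takes in this pair too. If a further pair of this class is in question, what the gap is in the gas phase serves as the estimate in the conductor-like model of acetonitrile, and eight of ten stay within 0.8 kcal/mol of that; the barriers themselves move at least twice as far: 4.0 kcal/mol in the median against 0.4 kcal/mol; these numbers are on the change of medium alone, not on how true the continuum model is. Here the gap moves by 0.3 kcal/mol, which is within the allowance of 0.8 kcal/mol; and an order that cannot be called in the gas phase is called in the conductor-like model of acetonitrile: the lower barrier is the 2-chlorophenyl member's.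

How often such an estimate holds was counted on some computed cases of the class; for further cases it may hold less often.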